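The azide `N#CC[N:5]=[N+:2]=[N-:9]` bears a cyanomethyl group on N5, and N9 is its terminal nitrogen. The alkyne `[CH:3]#[C:8]COC(=O)OC` has a hydrogen on C3 and, on C8, a methylene group bound to the oxygen of a methyl carbonate. The step as drawn is `N#CC[N:5]=[N+:2]=[N-:9].COC(=O)OC[C:8]#[CH:3]>>COC(=O)OC[c:8]1[n:5](CC#N)[n:2][n:9][cH:3]1`. As drawn, from left to right, this step is a 1,3-dipolar cycloaddition of an azide to an alkyne. Two bonds form, N5-C8 and N9-C3. The product `COC(=O)OCc1cnnn1CC#N` is a five-membered ring of three nitrogens and two carbons. The carbonate-bearing methylene group therefore stands on the ring carbon next to the nitrogen with the cyanomethyl group.

The forecaster reasoned that neither partner was strongly activated. The forecaster judged the alkyne to be essentially a plain terminal alkyne. The forecaster thought the cyano group would lower the azide orbitals only a little. The forecaster reasoned that an uncatalysed addition of this kind should need forcing conditions. The forecaster assumed that the methylene and cyanomethyl groups would add some cost by lying close together at the transition state. For the energy of the whole step, the forecaster expected an exothermic reaction. The forecaster reasoned that this energy should come from turning the triple bond and the cumulated azide bonds into a ring with two new sigma bonds. The substituents should change that little.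

A number for the barrier needs a convention: energies are given in electronic energy at ωB97M-V/def2-TZVP//B3LYP-D3(BJ)/def2-SVP in the gas phase and a barrier is counted from the separated molecules, unless something else is named. The calculation finds a barrier that comes to 15.2 kcal/mol in electronic energy above the separated molecules at ωB97M-V/def2-TZVP//B3LYP-D3(BJ)/def2-SVP in the gas phase. The blind forecast of 28.0 kcal/mol for the barrier in electronic energy above the separated molecules at ωB97M-V/def2-TZVP//B3LYP-D3(BJ)/def2-SVP in the gas phase proved 12.8 kcal/mol too high.

The minimum at the reactant end of the path is the complex of the two partners, and it offers a second starting point. From that complex the step requires a barrier that comes to 22.6 kcal/mol in electronic energy above the complex of the two partners at ωB97M-V/def2-TZVP//B3LYP-D3(BJ)/def2-SVP in the gas phase. Counted from the complex of the two partners the barrier in electronic energy at B3LYP-D3(BJ)/def2-SVP in the gas phase is 10.3 kcal/mol higher than counted from the separated molecules. One caution: in a basis of this size each partner borrows the other's basis functions once the two are close, which lowers the complex and the transition state by a few kcal/mol against the separated molecules (basis-set superposition).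

The geometries can stay fixed while the method for the energy is exchanged. On the geometries optimised at B3LYP-D3(BJ)/def2-SVP, the saddle point's and those of the minima on both sides, the barrier in electronic energy above the separated molecules in the gas phase comes to 7.0 kcal/mol at B3LYP-D3(BJ)/def2-SVP, 13.9 kcal/mol at B3LYP/6-31G(d), 15.2 kcal/mol at M06-2X/6-311+G(d,p), 12.4 kcal/mol at M06-2X/6-31G(d) and 15.2 kcal/mol at ωB97M-V/def2-TZVP. Three of these changes can be taken one at a time. First, in electronic energy in the gas phase, the change from B3LYP-D3(BJ)/def2-SVP to B3LYP/6-31G(d)//B3LYP-D3(BJ)/def2-SVP raises the barrier, counted from the separated molecules, by 6.9 kcal/mol. Next, in electronic energy in the gas phase, the change from B3LYP-D3(BJ)/def2-SVP to M06-2X/6-31G(d)//B3LYP-D3(BJ)/def2-SVP raises the barrier, counted from the separated molecules, by 5.4 kcal/mol. Then, in electronic energy in the gas phase, the change from B3LYP-D3(BJ)/def2-SVP to M06-2X/6-311+G(d,p)//B3LYP-D3(BJ)/def2-SVP raises the barrier, counted from the separated molecules, by 8.2 kcal/mol.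

The continuum solvents come last. At B3LYP-D3(BJ)/def2-SVP, in electronic energy, a conductor-like polarizable continuum model of acetonitrile in place of the gas phase raises the barrier, counted from the separated molecules, by 4.9 kcal/mol, and at B3LYP-D3(BJ)/def2-SVP, in electronic energy, the SMD (solvation model based on density) continuum model of acetonitrile in place of the gas phase raises the barrier, counted from the separated molecules, by 3.6 kcal/mol. For toluene, at B3LYP-D3(BJ)/def2-SVP, in electronic energy, a conductor-like polarizable continuum model of toluene in place of the gas phase raises the barrier, counted from the separated molecules, by 2.8 kcal/mol, and at B3LYP-D3(BJ)/def2-SVP, in electronic energy, the SMD (solvation model based on density) continuum model of toluene in place of the gas phase raises the barrier, counted from the separated molecules, by 1.3 kcal/mol.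

The step leads to the triazole ring. The step has a -77.8 kcal/mol reaction energy in electronic energy between the separate, relaxed molecules of the two sides at ωB97M-V/def2-TZVP//B3LYP-D3(BJ)/def2-SVP in the gas phase. The blind forecast of -55.0 kcal/mol for the reaction energy in electronic energy between the separate, relaxed molecules of the two sides at ωB97M-V/def2-TZVP//B3LYP-D3(BJ)/def2-SVP in the gas phase proved 22.8 kcal/mol too high. The path has a -70.3 kcal/mol reaction energy in electronic energy between the minima at the two ends of the path at ωB97M-V/def2-TZVP//B3LYP-D3(BJ)/def2-SVP in the gas phase. It also has a -69.6 kcal/mol reaction energy in electronic energy between the minima at the two ends of the path at B3LYP-D3(BJ)/def2-SVP in the gas phase.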